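How high is the barrier of this step, you ask, when one saddle point can carry several different numbers? Let us take it slowly and begin with the drawings. In `CO[c:8]1[cH:5][cH:6]o[cH:9]1` the methoxy group sits on C8, which is bonded to C5 and C9. C6 and C9 each carry a hydrogen and flank the ring oxygen. In `CCC/[CH:2]=[N:7]/C` C2 carries the propyl chain and N7 carries the methyl group. The whole step as drawn is `CO[c:8]1[cH:5][cH:6]o[cH:9]1.CCC/[CH:2]=[N:7]/C>>CCC[C@H:2]1[C@H:6]2O[C@H:9]([C:8](OC)=[CH:5]2)[N:7]1C`. As drawn, from left to right, this step is a hetero-Diels-Alder reaction of a diene with a heterodienophile. Two bonds form, C6-C2 and C9-N7. In the drawing C5-C8 rises to a double bond, and C2-N7, C6-C5 and C8-C9 each drop to a single bond.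

From these structures the forecaster reasoned that the methoxy group would push electron density into the furan. It reasoned that the imine would be a weakly activated partner because nothing on it would lower its accepting orbital. The forecaster concluded that the barrier would be close to what a furan and an unactivated alkene would show. On the reaction energy the forecaster reasoned that the furan would pay for its ring stabilization and for building the oxygen bridge. It reasoned that trading two pi bonds for two sigma bonds should still pay in electronic energy. The forecaster argued that a strong imine double bond would trim the gain.

Before any energy, the convention: energies are given in electronic energy at ωB97M-V/def2-TZVP//B3LYP-D3(BJ)/def2-SVP in the gas phase and a barrier is counted from the separated molecules, unless something else is named. On that footing the step faces a barrier that comes to 27.0 kcal/mol above the separated molecules, in electronic energy at ωB97M-V/def2-TZVP//B3LYP-D3(BJ)/def2-SVP in the gas phase. The blind forecast of 27.0 kcal/mol for the barrier in electronic energy above the separated molecules at ωB97M-V/def2-TZVP//B3LYP-D3(BJ)/def2-SVP in the gas phase is exactly the calculated value and counts as a hit.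

Now walk through the kinds of energy. The first correction brings a barrier that comes to 28.5 kcal/mol above the separated molecules, in electronic energy with zero-point energy at ωB97M-V/def2-TZVP//B3LYP-D3(BJ)/def2-SVP in the gas phase. The enthalpy of activation is the heat that must be put in, at constant pressure, to carry the starting molecules to the saddle point. The calculation has a barrier that comes to 27.8 kcal/mol above the separated molecules, in enthalpy at ωB97M-V/def2-TZVP//B3LYP-D3(BJ)/def2-SVP in the gas phase. The next rung is free energy, with a barrier that comes to 42.0 kcal/mol above the separated molecules, in free energy (harmonic, 1 atm) at ωB97M-V/def2-TZVP//B3LYP-D3(BJ)/def2-SVP in the gas phase. A separate treatment of the low modes gives a barrier that comes to 42.6 kcal/mol above the separated molecules, in free energy (low modes after Grimme, 1 atm) at ωB97M-V/def2-TZVP//B3LYP-D3(BJ)/def2-SVP in the gas phase. Changing the standard state gives a barrier that comes to 40.1 kcal/mol above the separated molecules, in free energy (harmonic, 1 M) at ωB97M-V/def2-TZVP//B3LYP-D3(BJ)/def2-SVP in the gas phase. The same change with those low modes gives a barrier that comes to 40.7 kcal/mol above the separated molecules, in free energy (low modes after Grimme, 1 M) at ωB97M-V/def2-TZVP//B3LYP-D3(BJ)/def2-SVP in the gas phase.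

So far every count began at the separated molecules. The two partners can also form a complex, and from that minimum the calculation has a barrier that comes to 29.5 kcal/mol above the complex of the two partners, in electronic energy at ωB97M-V/def2-TZVP//B3LYP-D3(BJ)/def2-SVP in the gas phase. In free energy the same minimum gives a barrier that comes to 34.7 kcal/mol above the complex of the two partners, in free energy (harmonic, 1 atm) at ωB97M-V/def2-TZVP//B3LYP-D3(BJ)/def2-SVP in the gas phase.

Where does the step lead? The path ends with a -5.0 kcal/mol reaction energy between the minima at the two ends of the path, in electronic energy at ωB97M-V/def2-TZVP//B3LYP-D3(BJ)/def2-SVP in the gas phase. The geometry level gives a 0.1 kcal/mol reaction energy between the minima at the two ends of the path, in electronic energy at B3LYP-D3(BJ)/def2-SVP in the gas phase. The separated molecules show a -7.5 kcal/mol reaction energy between the separate, relaxed molecules of the two sides, in electronic energy at ωB97M-V/def2-TZVP//B3LYP-D3(BJ)/def2-SVP in the gas phase. The blind forecast of -8.0 kcal/mol for the reaction energy in electronic energy between the separate, relaxed molecules of the two sides at ωB97M-V/def2-TZVP//B3LYP-D3(BJ)/def2-SVP in the gas phase lies 0.5 kcal/mol under the calculated value and counts as a hit.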